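The groups at the reacting atoms can be read straight off the drawing of the step, `C[C@H:2]1[CH2:6][C:8](C2CCC2)=[N:1]1>>C/[CH:2]=[N:1]\[C:8](C1CCC1)=[CH2:6]`. The left side is a four-membered ring of three carbons and one nitrogen, with one double bond inside the ring. The ring nitrogen N1 carries no group beyond its two ring neighbours. C2, bonded to N1, carries a methyl group and one hydrogen, and it is drawn as a stereocentre of defined configuration. C6 is a ring methylene, with two hydrogens and no other group. C8, doubly bonded to N1, carries a cyclobutyl group and no hydrogen. The methyl group and the cyclobutyl group therefore stand on the two carbons flanking N1, and C6 links those same two carbons on the other side of the ring.

As drawn, from left to right, this step is a four-electron ring opening of a 1-azetine.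

The right side is an open chain in which the four ring atoms run in the sequence C2, N1, C8, C6. Going from the left side to the right, C6-C2 breaks, and that single cut opens the ring. No bond forms between atoms that were apart on the left side. The other three ring bonds stay in place and change in order. C6-C8 rises to a double bond, and C6 becomes a methylene end of the chain, bonded to C8 and its two hydrogens. N1-C2 rises to a double bond, and C2 is left with its methyl group, its one hydrogen and N1. C8-N1 drops to a single bond, and it joins the two double bonds of the product. No stereocentre remains on the right side as drawn; the new double bond N1-C2 is drawn with the methyl group and C8 on the same side. The substituents keep their places: the methyl group is still on C2, and the cyclobutyl group is still on C8, its own ring intact. Each hydrogen also stays on its carbon, one on C2 and two on C6.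

A bond's progress is the share made of its change in Wiberg bond order from end to end of the path; the energies, electronic, in the gas phase, at B3LYP-D3(BJ)/def2-SVP, count from the minimum at the reactant end of the path. 38.4 kcal/mol is the barrier, -4.5 kcal/mol the reaction energy. At the saddle point C6-C2 measures 2.16 Å (bond order 0.55). At the saddle point the breaking bond has come 46% of its way; its class, 284 steps computed alike, has a median of 46%, with eight of ten from 44% to 50%: this step lies inside that span. Of these steps the half with a reaction energy of -6.2 kcal/mol or under has its saddle points at a median of 45%, the other half at 47%: in this class the bonds have come less far at the saddle points of the more downhill steps; this step is of the less downhill half. Three classes computed alike, in the order of their median reaction energies, each with that median and with the median of how far the bonds have come at its saddle points: a retro-Diels-Alder loss of dinitrogen from the bicyclic adduct of an azine and an alkene, 196 steps: -35.2 kcal/mol, 39%; a 1,3-dipolar cycloaddition of a diazo compound to an alkene, 657 steps: -23.3 kcal/mol, 34%; this step's class, 284 steps: -6.2 kcal/mol, 46%. On a next step of this step's class allow for 4 points to either side of the class's median: eight of ten or more of its steps lie within that; less far the more downhill that next step is. At the more reliable ωB97M-V/def2-TZVP the median reaction energy for the 1,3-dipolar cycloaddition of a diazo compound to an alkene would be about -31 kcal/mol in place of -23.3 kcal/mol.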